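`[CH2:9]=[CH:8]COc1[c:6]c(cc(O)c1OC)C[C@]1(C(c2c(cc(O)cc2O1)O)=O)O`

The radical carbon C6 in the step `[CH2:9]=[CH:8]COc1[c:6]c(cc(O)c1OC)C[C@]1(C(c2c(cc(O)cc2O1)O)=O)O>>Oc1cc([c:6]2[CH2:9][CH:8]COc2c1OC)C[C@]1(C(c2c(O1)cc(O)cc2O)=O)O` stands on a benzene ring between two substituted ring carbons: one bears the allyloxy group, the other a methylene link to the fused bicyclic unit. The ring also carries a methoxy and a hydroxy group, neither of them next to C6. Within the allyl group, C8 is the internal alkene carbon and C9 the terminal methylene end. In kind, the step is an attack of an aryl radical on an allyl group that makes a six-membered ring. C9-C6 forms as the new bond, and C9-C8 turns into a single bond. In the product the radical sits on C8, and the new ring holds C6, the oxygen-bearing ring carbon next to it, the ether oxygen, the methylene group, C8 and C9.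

The forecaster reasoned that aryl sigma radicals would be very reactive, with the unpaired electron in an orbital rich in s character. The forecaster expected their additions to alkenes to be strongly exothermic, so the transition state should be early, with a long forming bond. The three-atom tether through oxygen should add some cost, since the allyl group would have to twist so that C9 could reach the radical orbital. Attack at the unsubstituted terminus should be easy and should partly offset that cost.

The next question is how long the two bonds are at the transition state. The transition state has a C9-C6 distance of 2.32 Å at the saddle point and a C9-C8 distance of 1.34 Å in the transition structure. The guess of 2.32 Å for C9-C6 came out right to the printed digit. The reactant has C9-C8 at 1.32 Å at the reactant end of the path. The product has C9-C8 measuring 1.49 Å at the path's end and a C9-C6 distance of 1.51 Å at the product end of the path.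

OrbMol v2 (a neural network potential) gave geometries and energies. Barriers count from the starting minimum, in gas-phase electronic energy. The computation returns a barrier of 6.4 kcal/mol. The blind guess of 7.0 kcal/mol for the barrier ended up 0.6 kcal/mol too high. For the step as a whole, the computed result is a -38.4 kcal/mol reaction energy between the minima at either end. The barrier comes from a single initial conformer. The potential mimics ωB97M-V in def2-TZVPD.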